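Before trusting any barrier, look at what the drawing itself says. In `c1[nH]c[c:9]([NH2:3])[n:6]1` a five-membered ring carries an amino group on C9. N3 is the nitrogen of that amino group, and H3 is one of its two hydrogens. C9 is also bonded to the ring nitrogen N6, which bears no hydrogen in the reactant. The other ring nitrogen already has its hydrogen and takes no part. In the product `c1[nH][cH+][nH:6][c:9]1[NH-:3]` the former H3 stands on N6, N3 is drawn with a negative charge, and the ring carbon between the two ring nitrogens is drawn with a positive charge.

What has to change, then? N3-H3 breaks and N6-H3 forms. H3 moves from one neighbour of C9 to the other. At the saddle point the reacting atoms H3, N3, C9 and N6 form a ring of four atoms.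

Where do the geometries come from? The saddle point and the minima on both sides of it were optimised at B3LYP-D3(BJ)/def2-SVP in the gas phase. The other levels are single points on those geometries. A sceptic needs the convention spelled out before reading any energy: barriers are counted from the minimum at the reactant end of the path; unless something else is named they are given in electronic energy, in the gas phase, at B3LYP-D3(BJ)/def2-SVP.

Three things are open. How high is the climb for this hydrogen shift? What does the dispersion term do to it? How far does the number move when the level is changed?

The shifts come ahead of the barriers. For the dispersion term, at B3LYP-D3(BJ)/def2-SVP, in electronic energy, the D3(BJ) dispersion term moves the barrier, counted from the minimum at the reactant end of the path, by 0.2 kcal/mol, which counts as about the same. For the change of level, going from B3LYP-D3(BJ)/def2-SVP to ωB97M-V/def2-TZVP//B3LYP-D3(BJ)/def2-SVP, in electronic energy in the gas phase, raises the barrier, counted from the minimum at the reactant end of the path, by 3.0 kcal/mol.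

Now the barriers themselves, one level after another. The calculation gives a 60.8 kcal/mol barrier in electronic energy above the minimum at the reactant end of the path at B3LYP-D3(BJ)/def2-SVP in the gas phase. With the dispersion term left out it gives a 61.0 kcal/mol barrier in electronic energy above the minimum at the reactant end of the path at B3LYP/def2-SVP//B3LYP-D3(BJ)/def2-SVP in the gas phase. The third level brings a 63.8 kcal/mol barrier in electronic energy above the minimum at the reactant end of the path at ωB97M-V/def2-TZVP//B3LYP-D3(BJ)/def2-SVP in the gas phase.

What remains to be asked is where the product, with its two drawn charges, lies against the reactant. For the geometry's own level the calculation gives a reaction energy in electronic energy between the minima at the two ends of the path at B3LYP-D3(BJ)/def2-SVP in the gas phase that comes to 29.6 kcal/mol. The level that omits the dispersion term yields a reaction energy in electronic energy between the minima at the two ends of the path at B3LYP/def2-SVP//B3LYP-D3(BJ)/def2-SVP in the gas phase that comes to 29.9 kcal/mol. The third level gives a reaction energy in electronic energy between the minima at the two ends of the path at ωB97M-V/def2-TZVP//B3LYP-D3(BJ)/def2-SVP in the gas phase that comes to 32.3 kcal/mol.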